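What stands at the reacting atoms can be read from the structures as drawn, `[CH2:6]=[CH:2][CH:4]=[O:3].C1CO[CH:7]=[CH:9]C1>>C1CO[C@H:7]2[CH2:6][CH:2]=[CH:4][O:3][C@H:9]2C1`. As drawn, from left to right, this step is a hetero-Diels-Alder reaction of a heterodiene with an alkene.

The heterodiene is propenal, `[CH2:6]=[CH:2][CH:4]=[O:3]`, a chain of four reacting atoms: C6, C2, C4 and O3. C6 is a methylene end and carries two hydrogens and nothing else. C2 carries one hydrogen and links the carbon-carbon double bond C6-C2 to the aldehyde carbon C4. C4 carries the aldehyde hydrogen and the doubly bonded oxygen O3, which closes the chain at its other end and bears no substituent.

The alkene is a dihydropyran, `C1CO[CH:7]=[CH:9]C1`, a six-membered ring of five carbons and one oxygen, with the double bond C7-C9 inside the ring. C7 carries one hydrogen and is bonded directly to the ring oxygen. C9 carries one hydrogen and is bonded to a ring methylene group. Three methylene groups in all lead from C9 round to the ring oxygen, and neither alkene carbon bears a substituent outside the ring.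

In the drawn reaction two bonds form between the two molecules, and no bond breaks. C6-C7 forms, joining the methylene end of the heterodiene to the alkene carbon that bears the ring oxygen. O3-C9 forms, joining the aldehyde oxygen to the alkene carbon that bears the ring methylene group. C6-C2 drops to a single bond, C4-O3 drops to a single bond and C7-C9 drops to a single bond. C2-C4 rises to a double bond.

The product, `C1CO[C@H:7]2[CH2:6][CH:2]=[CH:4][O:3][C@H:9]2C1`, contains two six-membered rings fused at C7 and C9. One is the ring taken over from the dihydropyran, and the second is made up of C6, C2, C4, O3, C9 and C7. In the product C7 bears the old ring oxygen, C6, C9 and one hydrogen, and C9 bears O3, C7, the ring methylene group and one hydrogen. The two ring oxygens therefore stand on neighbouring carbons. The computed path passes through an endo saddle point, where the reacting atoms C6, C2, C4, O3, C9 and C7 form a ring of six atoms.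

How far a bond has come means the share that it has made of its change in Wiberg bond order between the path's two ends; energies are electronic, at B3LYP-D3(BJ)/def2-SVP, in the gas phase, counted from the complex of the two partners. 27.6 kcal/mol up to the saddle point, -20.3 kcal/mol from end to end of the path. At the saddle point C6-C7 measures 1.94 Å (bond order 0.52) and O3-C9 measures 2.24 Å (bond order 0.27). The 165 steps of its class, computed alike, have a median of 35% for how far the two forming bonds have come at the saddle point, and eight of ten lie between 28% and 42%; here it is 41% on the mean: this step lies at the upper edge of that span, within a point of its end. Cut in two at their median reaction energy, -29.0 kcal/mol, these steps part so: the more downhill half has its saddle points at a median of 30%, the other half at 39%: in this class the bonds have come less far at the saddle points of the more downhill steps; this step is of the less downhill half. Its class beside two others computed alike, in the order of their median reaction energies; each gives that median and the median of how far the bonds have come at the saddle points: 233 steps of the kind a 1,3-dipolar cycloaddition of a diazo compound to an alkyne: -44.0 kcal/mol, 27%; this step's own class, 165 steps: -29.0 kcal/mol, 35%; 73 steps of the kind a 1,5-shift of an acyl group between the two oxygens of an enol ester of a 1,3-dicarbonyl compound: +0.3 kcal/mol, 50%. Of every 100 steps of this step's class 63 have the bond in C6-C7's place further along at the saddle point, 0 the one in O3-C9's place, and in 37 the two are level or no call can be made; in this step C6-C7 is the further along. Within 7 points of the median of this step's class: there lie eight of ten or more of its steps, and so much a next step of the class has to allow for; less far the more downhill that next step is.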